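Two bonds have to be made in `CC(=O)[C:7]#[N+:2][S-:5].C[CH:6]=[O:8]>>CC(=O)[C:7]1=[N:2][S:5][O:8][C@H:6]1C`: C7-C6 and S5-O8. Nothing breaks outright as drawn. C6-O8 drops to a single bond, and C7-N2 is drawn triple on the left and double on the right. N2 and S5 carry formal charges on the left and none on the right. The product carries a five-membered ring. That ring runs C7, N2, S5, O8, C6 and back to C7, with the acetyl group on C7 and the methyl group on C6.

As drawn, from left to right, this step is a 1,3-dipolar cycloaddition of a nitrile sulfide to a carbonyl group. This way round is computed here as a rival to the other one; whether partners of these two kinds take it in an experiment is not said here.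

Now to today's question. How high is the climb to the saddle point between these two ends? And when somebody quotes you a barrier, which number is it, given that one saddle point can carry several, all of them correct? You need a convention before you can quote anything. From here on, energies are given in electronic energy at ωB97M-V/def2-TZVP//B3LYP-D3(BJ)/def2-SVP in the gas phase, unless something else is named, and a barrier is counted from the separated molecules. Bare electronic energy is where you start, and the calculation gives a 15.8 kcal/mol barrier in electronic energy above the separated molecules at ωB97M-V/def2-TZVP//B3LYP-D3(BJ)/def2-SVP in the gas phase.

Walk through the kinds of energy one at a time. What happens once zero-point energy comes in? You arrive at a 17.2 kcal/mol barrier in electronic energy with zero-point energy above the separated molecules at ωB97M-V/def2-TZVP//B3LYP-D3(BJ)/def2-SVP in the gas phase. And the next kind along? Next comes a 16.3 kcal/mol barrier in enthalpy above the separated molecules at ωB97M-V/def2-TZVP//B3LYP-D3(BJ)/def2-SVP in the gas phase.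

Then you reach the quantity that a rate depends on. The free energy of activation is the difference in free energy between the saddle point and the starting molecules, at a given temperature and standard state. The saddle point now stands at a 30.0 kcal/mol barrier in free energy (harmonic, 1 atm) above the separated molecules at ωB97M-V/def2-TZVP//B3LYP-D3(BJ)/def2-SVP in the gas phase. Swap the treatment of the low modes and you read a 30.1 kcal/mol barrier in free energy (low modes after Grimme, 1 atm) above the separated molecules at ωB97M-V/def2-TZVP//B3LYP-D3(BJ)/def2-SVP in the gas phase. What remains is the standard state. There the harmonic treatment carries a 28.1 kcal/mol barrier in free energy (harmonic, 1 M) above the separated molecules at ωB97M-V/def2-TZVP//B3LYP-D3(BJ)/def2-SVP in the gas phase, and the other treatment carries a 28.2 kcal/mol barrier in free energy (low modes after Grimme, 1 M) above the separated molecules at ωB97M-V/def2-TZVP//B3LYP-D3(BJ)/def2-SVP in the gas phase.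

So much for the kinds of energy. Now keep the geometries and swap the method: what becomes of the barrier? Keeping the structures of the saddle point and of the minima on both sides as B3LYP-D3(BJ)/def2-SVP gave them, the barrier in electronic energy above the separated molecules in the gas phase is 11.2 kcal/mol at B3LYP-D3(BJ)/def2-SVP, 17.8 kcal/mol at B3LYP/6-31G(d), 9.9 kcal/mol at PBE0-D3(BJ)/def2-SVP and 15.8 kcal/mol at ωB97M-V/def2-TZVP. How far do two of these stand from the level that built the geometries? Set against B3LYP-D3(BJ)/def2-SVP, B3LYP/6-31G(d)//B3LYP-D3(BJ)/def2-SVP raises the barrier, counted from the separated molecules, by 6.6 kcal/mol, both in electronic energy in the gas phase. Set against B3LYP-D3(BJ)/def2-SVP, PBE0-D3(BJ)/def2-SVP//B3LYP-D3(BJ)/def2-SVP lowers the barrier, counted from the separated molecules, by 1.3 kcal/mol, both in electronic energy in the gas phase.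

One variation remains, and it concerns the medium. Two solvents come in, each under two continuum models. Going from the gas phase to a conductor-like polarizable continuum model of acetonitrile at B3LYP-D3(BJ)/def2-SVP, in electronic energy, raises the barrier, counted from the separated molecules, by 2.4 kcal/mol, and going from the gas phase to the SMD (solvation model based on density) continuum model of acetonitrile at B3LYP-D3(BJ)/def2-SVP, in electronic energy, raises the barrier, counted from the separated molecules, by 3.0 kcal/mol. Going from the gas phase to a conductor-like polarizable continuum model of toluene at B3LYP-D3(BJ)/def2-SVP, in electronic energy, raises the barrier, counted from the separated molecules, by 1.3 kcal/mol, and going from the gas phase to the SMD (solvation model based on density) continuum model of toluene at B3LYP-D3(BJ)/def2-SVP, in electronic energy, raises the barrier, counted from the separated molecules, by 2.2 kcal/mol.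

Where does the step lead, once you are over the saddle point? The path shows a -11.0 kcal/mol reaction energy in electronic energy between the minima at the two ends of the path at B3LYP-D3(BJ)/def2-SVP in the gas phase. The step shows a -25.2 kcal/mol reaction energy in electronic energy between the minima at the two ends of the path at ωB97M-V/def2-TZVP//B3LYP-D3(BJ)/def2-SVP in the gas phase.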